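From the structures alone, `Cc1ccc(/[CH:3]=[CH:8]/[C:9](C)(C)[O:2][C:4]#[N:1])cc1>>Cc1ccc([C@@H:3]([CH:8]=[C:9](C)C)[N:1]=[C:4]=[O:2])cc1`, the eye of a forecaster would go at once to the two ends of the allyl unit. As drawn, from left to right, this step is a [3,3]-sigmatropic rearrangement of an allylic cyanate or thiocyanate to an isocyanate or isothiocyanate.

On the left of the arrow, O2 links C9 to C4, and C4 is joined to N1 by a triple bond. C9 bears two methyl groups and is bonded to C8. C8 is double-bonded to C3, and C3 bears the para-methylphenyl ring. On the right, N1 stands on C3, and C4 is double-bonded to both N1 and O2. Read off the drawing, O2-C9 breaks and N1-C3 forms. C8-C3 drops to a single bond, and C9-C8 rises to a double bond. At the transition state the reacting atoms N1, C4, O2, C9, C8 and C3 form a ring of six atoms.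

The forecaster reasoned that O2-C9 should be a weak bond because C9 is tertiary. It reasoned that positive character developing at C9 would be well stabilized there. The para-methylphenyl ring on C3 was expected to stabilize any partial charge or radical character building up at that end. The forecaster judged the change from cyanate to isocyanate to be strongly downhill, and it thought the new trisubstituted alkene would add to that drive. The forecaster concluded that a step helped at both termini should have a barrier within easy reach. The forecaster inferred that an exothermic step with a weak breaking bond should pass through an early transition state. Its geometry should still resemble the reactant. The forecaster expected O2-C9 to be stretched but not far at that point, and it expected N1-C3 to stay long.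

How high is the climb? Here the level is ωB97M-V/def2-TZVP//B3LYP-D3(BJ)/def2-SVP in the gas phase, energies are told in electronic energy and a barrier is measured from the minimum at the reactant end of the path, save where something else is named. For this step the calculation arrives at a barrier of 14.5 kcal/mol at ωB97M-V/def2-TZVP//B3LYP-D3(BJ)/def2-SVP in the gas phase, in electronic energy, above the minimum at the reactant end of the path. The blind forecast of 22.0 kcal/mol for the barrier in electronic energy above the minimum at the reactant end of the path at ωB97M-V/def2-TZVP//B3LYP-D3(BJ)/def2-SVP in the gas phase proved 7.5 kcal/mol too high. The step as a whole comes with a reaction energy of -20.2 kcal/mol at ωB97M-V/def2-TZVP//B3LYP-D3(BJ)/def2-SVP in the gas phase, in electronic energy, between the minima at the two ends of the path.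

Next comes the geometry of the saddle point, beginning with the breaking bond. The optimised reactant has O2-C9 at 1.52 Å at the reactant end of the path, and the saddle point has O2-C9 at 2.18 Å at the transition state. The forecast of 2.05 Å for O2-C9 proved 0.13 Å too short, which counts as a hit. The forming bond appears with N1-C3 at 2.63 Å, on its way to N1-C3 at 1.45 Å at the product end of the path. The blind forecast of 2.30 Å for N1-C3 at the transition state proved 0.33 Å too short. The motion across the saddle point is a mode with a single imaginary frequency of 147i cm-1. Of the stretching of the two forming and breaking bonds in the imaginary mode, O2-C9 makes up 66%.

How far has each bond travelled at the saddle point? By bond order is meant the Wiberg bond order in the IAO basis, by charge the IAO charge, at B3LYP-D3(BJ)/def2-SVP. The two bonds named in the drawing show an O2-C9 bond order of 0.23 at the transition state and an N1-C3 bond order of 0.11. O2-C9 has covered 71% of the way to its product bond order, and N1-C3 has covered 12% of the way to its product bond order. O2-C9 is further along than N1-C3 at the transition state. Around the cyano carbon stand a C4-O2 bond order of 1.51 at the transition state and an N1-C4 bond order of 2.40. The allyl part of the ring has a C9-C8 bond order of 1.37 and a C8-C3 bond order of 1.50. The oxygen of the ring carries a charge of -0.32 e on O2 at the reactant end of the path, set beside a charge of -0.44 e on O2 at the transition state. The nitrogen carries a charge of -0.33 e on N1 at the reactant end of the path, set beside a charge of -0.46 e on N1 at the transition state. The two forming and breaking bonds have made 42% of their change in bond order on average. The blind forecast that the transition state would be early does not hold: the transition state is central.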